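In `Br[C:1]#[CH:8].C[B:7](Cl)[Cl:3]>>C[B:7](Cl)/[C:1](Br)=[CH:8]\[Cl:3]`, the bonds to be made are C1-B7 and C8-Cl3, and the bond to be broken is B7-Cl3. As drawn, from left to right, this step is a haloboration of an alkyne, boron and the halogen adding to one side over four centres.

One partner, `Br[C:1]#[CH:8]`, is a two-carbon chain: C1 carries the bromine atom, C8 carries a hydrogen atom, and the bond C1-C8 is drawn triple. The other partner, `C[B:7](Cl)[Cl:3]`, has three groups on boron: a methyl group, an unlabelled chlorine atom and Cl3. In `C[B:7](Cl)/[C:1](Br)=[CH:8]\[Cl:3]`, B7 still carries the methyl group and the unlabelled chlorine atom, and its third bond runs to C1. C1 carries the bromine atom, C8 carries Cl3 and the hydrogen atom, and C1-C8 is drawn double.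

Four atoms are in play in what comes: C1, B7, C8 and Cl3. Here the level is B3LYP-D3(BJ)/def2-SVP in the gas phase, energies are told in electronic energy and a barrier is measured from the complex of the two partners, save where something else is named. Bond orders are Wiberg bond orders in the IAO basis. The three bonds C1-B7, C8-Cl3 and B7-Cl3 are the ones to read at a point of the path. In the calculation, 2% into the stretch of the path in which the bonds change, the electronic energy at B3LYP-D3(BJ)/def2-SVP in the gas phase stands at 9.4 kcal/mol above the complex of the two partners; C1-B7 is 2.49 Å long (bond order 0.09), C8-Cl3 is 2.82 Å long (0.01), B7-Cl3 is 1.79 Å long (1.10).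

Where does the transition state lie? The transition state comes at 35% of the stretch of the path in which the bonds change. How high does it stand? The calculation finds a barrier of 22.6 kcal/mol at B3LYP-D3(BJ)/def2-SVP in the gas phase, in electronic energy, above the complex of the two partners. Beside it stands a barrier of 24.5 kcal/mol at ωB97M-V/def2-TZVP//B3LYP-D3(BJ)/def2-SVP in the gas phase, in electronic energy, above the complex of the two partners.

Is this transition state early or late? Early or late is judged here by the bond orders: on average the three forming and breaking bonds have come 37% of their way at the transition state (early under 40%, late over 60%), which makes it early; the place on the way, in per cent of the stretch, is a second measure.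

Which of the two new bonds, C1-B7 or C8-Cl3, has come further at the transition state? At the transition state, C1-B7 is further along than C8-Cl3.

Do the bonds change together or one after the other? Along the path C1-B7 changes before C8-Cl3, and along the path C8-Cl3 and B7-Cl3 change together. The path has a single stage.

Now look at Cl3, the atom that is bonded to B7 on the left of the reaction and to C8 on the right. On the computed path, 98% into the stretch of the path in which the bonds change, the electronic energy at B3LYP-D3(BJ)/def2-SVP in the gas phase stands at 10.4 kcal/mol below the complex of the two partners; C1-B7 is 1.56 Å long (bond order 0.94), C8-Cl3 is 1.79 Å long (0.98), B7-Cl3 is 2.61 Å long (0.14).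

By the calculation, at 98% of that stretch the path is not yet at its end: the energy there lies 8.2 kcal/mol above the minimum at the product end of the path. The calculation puts the step at a -18.6 kcal/mol reaction energy at B3LYP-D3(BJ)/def2-SVP in the gas phase, in electronic energy, between the minima at the two ends of the path.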